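`CC(=O)[CH:7]=[N+:6]=[N-:2].CC[CH:9]=[S:1]`

C7-S1 and N2-C9: are these the bonds to be made in `CC(=O)[CH:7]=[N+:6]=[N-:2].CC[CH:9]=[S:1]>>CC[C@@H:9]1[N:2]=[N:6][C@@H:7](C(C)=O)[S:1]1`, and what becomes of C7-N6 and S1-C9? As drawn, from left to right, this step is a 1,3-dipolar cycloaddition of a diazo compound to a thiocarbonyl group.

What does the diazo compound bring? `CC(=O)[CH:7]=[N+:6]=[N-:2]` holds a chain of three atoms, C7, N6 and N2, with C7-N6 and N6-N2 drawn as double bonds. N6 carries the formal positive charge and N2 the formal negative charge. C7, the carbon end of the chain, bears one hydrogen and an acetyl group, whose carbonyl carbon is attached directly to C7.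

What does the other partner bring? The thiocarbonyl compound `CC[CH:9]=[S:1]` has a double bond between C9 and S1. C9 bears one hydrogen and an ethyl group, and S1 bears nothing further.

Which atom meets which? The two ends of the diazo chain go to the two atoms of the thiocarbonyl group. The carbon end, C7, takes the sulfur: C7-S1 forms. The nitrogen end, N2, takes the carbon: N2-C9 forms.

What becomes of the double bonds? S1-C9 drops to a single bond, and C7-N6 drops to a single bond. N6-N2 is drawn as a double bond on both sides of the arrow. Every atom of both reactants stays in the product.

What is new in the product? `CC[C@@H:9]1[N:2]=[N:6][C@@H:7](C(C)=O)[S:1]1` holds a five-membered ring of S1, C7, N6, N2 and C9. The formal charges of the diazo group are gone. C7 now bears the acetyl group, one hydrogen, N6 and S1; C9 bears the ethyl group, one hydrogen, N2 and S1, and both are drawn as stereocentres.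

Geometries from B3LYP-D3(BJ)/def2-SVP; on them electronic energies in the gas phase, barriers from the separated molecules. This step's barrier is 12.5 kcal/mol at B3LYP/def2-SVP and 5.0 kcal/mol at B3LYP-D3(BJ)/def2-SVP: it moves by -7.5 kcal/mol. For that change the class's median is -7.7 kcal/mol over 30 steps computed alike; eight of ten lie between -9.2 kcal/mol and -6.3 kcal/mol; this step lies inside that span. A next step of this class computed alike: its barrier at B3LYP/def2-SVP plus the class's median, give or take 1.5 kcal/mol, is what to expect at B3LYP-D3(BJ)/def2-SVP: it held in eight of ten or more of these steps. For this step too the sum came within the allowance: 4.8 kcal/mol, 0.2 kcal/mol from its barrier at B3LYP-D3(BJ)/def2-SVP; without the median added the miss is 7.5 kcal/mol; this step is itself among the 30 steps counted.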